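Question: for the step `C[CH:4](N)[O:6][CH:3]=O>>C[C:4](N)=[O:6].O=[CH2:3]`, which bonds change, how high is the barrier, where does the transition state lie, and how do the bonds change along the path?

C4 carries a methyl group, an amino group and the hydrogen H4, and it is bonded to O6. O6 in turn links C4 to the formyl carbon C3, which bears its own hydrogen and a doubly bonded oxygen. On the product side, `C[C:4](N)=[O:6]` keeps the methyl and amino groups on C4, and `[CH2:3]=O` holds C3 with two hydrogens and its doubly bonded oxygen. Comparing the two sides gives the changes. H4 moves from C4 to C3, so C3-H4 forms and C4-H4 breaks. C3-O6 breaks too, and C4-O6 rises to a double bond. The reacting atoms C3, C4, O6 and H4 form a ring of four atoms at the transition state.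

From these structures one would expect the amino group to matter most. The forecaster reasoned that the nitrogen would donate its lone pair into C4 as C4-O6 gained double-bond character. That should make the loosening of C3-O6 cheap. Departure of the hydride from C4 with C3-O6 still intact was thought to be less favourable, since it would place negative charge on a formate that was still bound. The forecaster expected C3-O6 to stretch first, with the hydride passing to C3 once that carbon had become more electrophilic. That sequence should give a path in two stages through one transition state: carbon-oxygen cleavage, then hydrogen migration. The forecaster judged that the stability of the amide product would keep the transition state from being late. The ring of four atoms should keep it from being very early, so the forecaster expected it to be central. The forecaster reasoned that this ring would cost energy and that the amino group would win some of it back. It concluded that the barrier would come out somewhat reduced by that help.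

Turning to the calculation, the level is B3LYP-D3(BJ)/def2-SVP in the gas phase and the energies are given in electronic energy, unless something else is named; a barrier is counted from the minimum at the reactant end of the path. For the bonds, charges are IAO charges and bond orders are Wiberg bond orders in the IAO basis.

The three bonds to watch from the reactant end are C3-H4, C4-H4 and C3-O6. Where H4 stands on the climb is the thing to look at: at 25% of the stretch of the path in which the bonds change the electronic energy at B3LYP-D3(BJ)/def2-SVP in the gas phase is 26.2 kcal/mol above the minimum at the reactant end of the path, with C3-H4 at 1.89 Å (bond order 0.03), C4-H4 at 1.12 Å (0.86), C3-O6 at 1.41 Å (0.93).

The next thing to ask is where the energy maximum of the path lies. The transition state lies at 56% of the stretch of the path in which the bonds change. The ring of four atoms is the part to inspect there: at 56% of the stretch of the path in which the bonds change the electronic energy at B3LYP-D3(BJ)/def2-SVP in the gas phase is 54.9 kcal/mol above the minimum at the reactant end of the path, with C3-H4 at 1.35 Å (bond order 0.49), C4-H4 at 1.53 Å (0.32), C3-O6 at 1.59 Å (0.64).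

At 56% of that stretch the path is not yet at its end: the energy there lies 49.6 kcal/mol above the minimum at the product end of the path. The path as a whole has a reaction energy of 5.3 kcal/mol in electronic energy between the minima at the two ends of the path at B3LYP-D3(BJ)/def2-SVP in the gas phase.

How high is the saddle point? The calculation finds a 54.9 kcal/mol barrier in electronic energy above the minimum at the reactant end of the path at B3LYP-D3(BJ)/def2-SVP in the gas phase. Beside it stands a 58.2 kcal/mol barrier in electronic energy above the minimum at the reactant end of the path at ωB97M-V/def2-TZVP//B3LYP-D3(BJ)/def2-SVP in the gas phase. The blind forecast of 36.0 kcal/mol for the barrier in electronic energy above the minimum at the reactant end of the path at B3LYP-D3(BJ)/def2-SVP in the gas phase was 18.9 kcal/mol too low. As to the position on the path, the blind forecast that the transition state would be central holds: judged by how far the bond changes have come, the transition state is central.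

Do the bonds change together or one after the other? Each bond has its own midpoint on the path: C3-H4 is half changed at 55% of the stretch of the path in which the bonds change, C4-H4 is half changed at 51% of that stretch, and C3-O6 is half changed at 60% of that stretch. Concerning the sequence, the blind forecast that C3-O6 would change before C3-H4 along the path stays open: the calculation does not settle it. The forecast that the path would run in two stages does not hold: the path has a single stage.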